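The bonds that have to be broken in `COC(=O)CC[C:2]1(F)[N:9]=[N:1]1>>COC(=O)CC[C:2]F.[N:9]#[N:1]` are C2-N9 and C2-N1, and no bond between atoms not already joined is drawn as formed.

As drawn, from left to right, this step is a loss of dinitrogen from a diazirine to a carbene.

The reactant `COC(=O)CC[C:2]1(F)[N:9]=[N:1]1` holds one three-membered ring, made up of C2, N9 and N1. Within that ring, N9 and N1 are joined by a double bond, and each is tied to C2 by a single bond. C2 carries four bonds: those to N9 and N1, one to fluorine, and one to a chain of two methylene groups that ends in a methyl ester group. N9 and N1 carry no substituent. As drawn, C2-N9 and C2-N1 both break in the same step, and the ring opens. Two separate molecules stand on the right. In `[N:9]#[N:1]`, N9 and N1 are joined by a triple bond and bear nothing else. In `COC(=O)CC[C:2]F`, C2 is the carbene carbon and bears two substituents, the fluorine and the chain.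

The two barriers told here count from the reactant at its lowest located minimum; in this class one molecule passes through the saddle point; all at B3LYP-D3(BJ)/def2-SVP in the gas phase, the geometries and harmonic frequencies too. Zero-point energy is what a molecule's vibrations keep at absolute zero; a barrier takes in its change from starting point to saddle point. -2.4 kcal/mol: that is the correction of this step, whose barrier is 35.5 kcal/mol in electronic energy and 33.1 kcal/mol with zero-point energy. The class is counted over 106 steps: their median correction is -2.2 kcal/mol, and four in five of them fall between -2.4 kcal/mol and -1.7 kcal/mol; the step told here lies at the lower end of that range. To estimate a further step of this class, take 2.2 kcal/mol off its electronic barrier and expect to be within 0.5 kcal/mol, as for at least four in five counted steps. What the median correction gives here, 33.3 kcal/mol, misses the computed 33.1 kcal/mol by 0.2 kcal/mol: inside the margin.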